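`Cl/[CH:6]=[CH:4]/[CH:8]=[CH2:3].C[C:1](C)=[CH:5]C(=O)C(F)(F)F`

Two bonds have to be made, C3-C5 and C6-C1, as you can read from this reaction: `Cl/[CH:6]=[CH:4]/[CH:8]=[CH2:3].C[C:1](C)=[CH:5]C(=O)C(F)(F)F>>C[C:1]1(C)[C@@H:6](Cl)[CH:4]=[CH:8][CH2:3][C@@H:5]1C(=O)C(F)(F)F`. None of the drawn bonds breaks outright. What changes is the pattern of double bonds: C4-C6, C3-C8 and C5-C1 each drops to a single bond, and C8-C4 rises to a double bond. The step drawn here, read from left to right, is a Diels-Alder reaction. Partner A is `[CH2:3]=[CH:8]/[CH:4]=[CH:6]/Cl`, which bears C3, C4, C6 and C8, and partner B is `C[C:1](C)=[CH:5]C(=O)C(F)(F)F`, which bears C1 and C5.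

What sits on the reacting atoms? C6 carries the chlorine, and C3 is a methylene end. C1 carries two methyl groups, and C5 carries the trifluoroacetyl group. Trace the new ring in the product and you pass through C1, C6, C4, C8, C3 and C5, so the product carries a six-membered ring.

That leaves you with some open questions. How long are the new bonds at the transition state? Does the path run in one stage or in two? Which partner gives up charge? What does it cost to bend each partner into shape, and how high is the barrier?

Take the geometry to begin with. The transition state here is exo, and the trifluoroacetyl carbonyl group is s-cis to the C5-C1 double bond. The optimised structure has C3-C5 at 2.28 Å and C6-C1 at 2.21 Å at the transition state. The charges are IAO charges and the bond orders are of Wiberg's kind, in the IAO basis, at B3LYP-D3(BJ)/def2-SVP. With that settled, how far has each new bond come? C3-C5 stands at 34% of its change in bond order at the transition state, and C6-C1 stands at 39% of its change in bond order. Where does that put the saddle point? The saddle point is early, and the path runs in one stage.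

Which partner gives electrons? Partner A has given up 0.08 e of charge at the transition state, and partner B has taken up 0.08 e of charge at the transition state. And the frontier orbitals? The gap from the HOMO of partner B to the LUMO of partner A at B3LYP-D3(BJ)/def2-SVP, 6.2 eV, is larger than the gap from the HOMO of partner A to the LUMO of partner B at B3LYP-D3(BJ)/def2-SVP, 4.2 eV.

Now for the energies. Energies are given in free energy (low modes after Grimme, 1 atm) at ωB97M-V/def2-TZVP//B3LYP-D3(BJ)/def2-SVP in the gas phase and a barrier is counted from the separated molecules, unless something else is named. What does the bending cost, and what comes back from the contact between the partners? The 21.1 kcal/mol of electronic energy to distort partner A, the 14.9 kcal/mol of electronic energy to distort partner B and the electronic interaction energy of -22.5 kcal/mol between them add up to the barrier of 13.5 kcal/mol in electronic energy above the separated molecules at B3LYP-D3(BJ)/def2-SVP in the gas phase.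

So how high is the climb in free energy? The calculation gives a 38.4 kcal/mol barrier at ωB97M-V/def2-TZVP//B3LYP-D3(BJ)/def2-SVP in the gas phase, in free energy (low modes after Grimme, 1 atm), above the separated molecules. And where does the step end? It closes with a -20.9 kcal/mol reaction energy at ωB97M-V/def2-TZVP//B3LYP-D3(BJ)/def2-SVP in the gas phase, in free energy (low modes after Grimme, 1 atm), between the separate, relaxed molecules of the two sides.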